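`COC(=O)C[N+:6](=[CH2:1])[O-:7].NC(=O)[CH:9]=[CH2:4]>>COC(=O)C[N:6]1[CH2:1][CH2:4][C@@H:9](C(N)=O)[O:7]1`

`CC[N+:6](=[CH2:1])[O-:7].NC(=O)[CH:9]=[CH2:4]>>CC[N:6]1[CH2:1][CH2:4][C@H:9](C(N)=O)[O:7]1`

Taken from left to right as drawn, the one reaction is a 1,3-dipolar cycloaddition of a nitrone to an alkene and so is the other.

The single change between the two reactions is the group on N6: a (methoxycarbonyl)methyl group in the (methoxycarbonyl)methyl member, an ethyl group in the ethyl member. On each left-hand side stand two separate molecules. One is the nitrone, in which N6 carries a positive formal charge, a double bond to the methylene carbon C1 and a single bond to O7, while O7 carries a negative formal charge. The other, common to both members, is an alkene with a double bond between the terminal methylene carbon C4 and C9, which bears a carbamoyl group. On each right-hand side stands one neutral molecule, with a five-membered ring running through N6, C1, C4, C9 and O7. Two new bonds appear there: C1-C4 forms, and O7-C9 forms. C1-N6 drops to a single bond, and C4-C9 drops to a single bond, so no pair of atoms bonded on the left is parted on the right. The changed group stands directly on N6 on both sides, and N6 is one end of C1-N6, a bond that changes. In the (methoxycarbonyl)methyl member, the ester group lies further off, attached to the methylene carbon bonded to N6.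

Lower means more negative or less positive, and a lower member is named only where the two differ by more than 1.0 kcal/mol; for both members the reaction energy is taken between the separate, relaxed molecules of the two sides, right-hand side less left-hand side; neither the kind of energy nor the level changes: each number is an electronic reaction energy at B3LYP-D3(BJ)/def2-SVP; the four numbers rest on the structures optimised in the gas phase. Taken in the gas phase, the reaction energy is -38.9 kcal/mol in the (methoxycarbonyl)methyl member's case and -34.3 kcal/mol in the ethyl member's; the two differ by 4.6 kcal/mol, with the (methoxycarbonyl)methyl member the lower. In a conductor-like polarizable continuum model of acetonitrile the (methoxycarbonyl)methyl member shows a reaction energy of -32.4 kcal/mol, the ethyl member one of -28.5 kcal/mol; the two differ by 3.9 kcal/mol, with the (methoxycarbonyl)methyl member the lower. On paper, the ethyl member's reaction forwards and the (methoxycarbonyl)methyl member's backwards add up to an exchange, whose energy is the ethyl member's reaction energy less the (methoxycarbonyl)methyl member's. As the medium changes, the (methoxycarbonyl)methyl member's reaction energy shifts by +6.5 kcal/mol, the ethyl member's by +5.8 kcal/mol: the difference goes from +4.6 kcal/mol to +3.9 kcal/mol, a change of 0.7 kcal/mol. For 286 pairs from 353 reactions of the class, signs aside, the median is 3.9 kcal/mol for a reaction energy's shift and 0.7 kcal/mol for a difference's change, and 1.4 kcal/mol bounds the change in eight pairs out of ten; ranking is possible in the gas phase for 195 pairs: in the conductor-like model of acetonitrile the ranking comes out the same in 161, opposite in none, too close to call in 34; this pair was itself counted. If a further pair from the class is to be judged, take the difference in the conductor-like model of acetonitrile to be its value in the gas phase: within 1.4 kcal/mol of that value eight times out of ten; of the 195 ranked pairs the ranking survives in 161; the 0.7 kcal/mol of a difference compares with 3.9 kcal/mol for a reaction energy on its own: at least double; the accuracy of the continuum model is not what these counts test. Held against that rule, this pair's difference changes by 0.7 kcal/mol, within the rule's 1.4 kcal/mol; the (methoxycarbonyl)methyl member stays the lower member, in the gas phase and in the conductor-like model of acetonitrile.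

How often such an estimate holds was counted on some computed cases of the class; for further cases it may hold less often.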